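We begin at the reactant end of the path, with both partners still as drawn, and we put the whole step on the board: `Fc1cccc([C:7]#[N+:9][O-:3])c1.C[C:8]#[C:6]C(F)(F)F>>C[c:8]1[o:3][n:9][c:7](-c2cccc(F)c2)[c:6]1C(F)(F)F`. The step drawn here, read from left to right, is a 1,3-dipolar cycloaddition of a nitrile oxide to an alkyne.

Let us read the left-hand side slowly. In the nitrile oxide, C7 carries the fluorophenyl ring and is joined by a triple bond to N9, and N9 in turn carries O3. The drawing places a formal plus charge on N9 and a formal minus charge on O3. The fluorine stands meta to the ring carbon that bears C7. In the alkyne, C6 and C8 share a triple bond; C6 carries the trifluoromethyl group and C8 carries the methyl group.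

Now we look to the right-hand side. There stands a ring of five atoms. Going round it we meet O3, N9, C7, C6, C8 and then O3 again. Two bonds form, C7-C6 and O3-C8. The two ends of the alkyne differ, and the drawing fixes which end goes where: C7 joins C6, the carbon with the trifluoromethyl group, and O3 joins C8, the carbon with the methyl group. The fluorophenyl ring, the methyl group and the trifluoromethyl group all keep their places on C7, C8 and C6.

We need to fix our terms for the walk along the path. Here the level is B3LYP-D3(BJ)/def2-SVP in the gas phase, energies are told in electronic energy and a barrier is measured from the complex of the two partners, save where something else is named. For the new links, by bond order is meant the Wiberg bond order in the IAO basis.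

The atoms to watch are C7 and C6 on one side of the ring, O3 and C8 on the other. 26% of the way along the stretch of the path in which the bonds change, the electronic energy at B3LYP-D3(BJ)/def2-SVP in the gas phase lies 16.1 kcal/mol above the complex of the two partners; C7-C6 measures 2.32 Å (bond order 0.22), O3-C8 measures 2.25 Å (0.20).

Where does the transition state lie? The transition state lies at 27% of the stretch of the path in which the bonds change.

How high does it stand? The calculation gives a barrier that comes to 16.2 kcal/mol above the complex of the two partners, in electronic energy at B3LYP-D3(BJ)/def2-SVP in the gas phase. Beside it we write a barrier that comes to 18.0 kcal/mol above the complex of the two partners, in electronic energy at ωB97M-V/def2-TZVP//B3LYP-D3(BJ)/def2-SVP in the gas phase.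

And how far through their change do the two forming bonds stand at that saddle point? At the transition state the two forming bonds stand, on average, at 19% of their change in bond order; under 40% counts as early and over 60% as late, so it is early; the per cent of the stretch measures something else, the place on the way. Along the path the bonds change in one stage.

We pass the saddle point now and turn once more to C7-C6 and O3-C8. 99% of the way along the stretch of the path in which the bonds change, the electronic energy at B3LYP-D3(BJ)/def2-SVP in the gas phase lies 56.1 kcal/mol below the complex of the two partners; C7-C6 measures 1.54 Å (bond order 1.13), O3-C8 measures 1.39 Å (1.10).

From the point at 99% of that stretch the energy has 19.8 kcal/mol yet to fall to the minimum at the product end of the path. For the whole step we have a reaction energy that comes to -75.9 kcal/mol between the minima at the two ends of the path, in electronic energy at B3LYP-D3(BJ)/def2-SVP in the gas phase.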